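How much does a hydrogen moving from boron to carbon feel the group on the nitrogen between those two atoms? Look at the acetoxymethyl member: `CC(=O)OC[N+:6]([BH-:1](C)C)=[CH2:9]>>CC(=O)OC[N:6]([B:1](C)C)[CH3:9]`. Now look at the cyclobutyl member: `C[BH-:1](C)[N+:6](C1CCC1)=[CH2:9]>>C[B:1](C)[N:6](C1CCC1)[CH3:9]`. What has changed? Only the group on N6. Where does that group sit? N6 carries both B1 and C9, and H1 travels from B1 to C9, so the group stands next to both ends of the shift. As drawn, B1-H1 breaks, H1-C9 forms and C9-N6 drops to a single bond. The varied group itself gains and loses no bond.

Two questions are open. Does the barrier respond to the swap? And do the bonds at the transition state look different from one member to the other?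

Take the energies in this setting: the setting, unless another is named: electronic energy, ωB97M-V/def2-TZVP//B3LYP-D3(BJ)/def2-SVP, the gas phase; a barrier is measured from the reactant at its lowest located minimum. What does the swap do to the barrier? From the acetoxymethyl member to the cyclobutyl member the barrier in electronic energy above the reactant at its lowest located minimum at ωB97M-V/def2-TZVP//B3LYP-D3(BJ)/def2-SVP in the gas phase goes up by 2.8 kcal/mol, from 24.2 kcal/mol to 27.0 kcal/mol.

Now turn to the transition states, and judge them for yourself. By bond order is meant the Wiberg bond order in the IAO basis, at B3LYP-D3(BJ)/def2-SVP. Where on the path do they stand? The transition state is early in both members.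

C9 is the atom that takes up H1, so begin with H1-C9. What do you find there? H1-C9 at the transition state of the cyclobutyl member, 1.92 Å, is shorter than that bond at the transition state of the acetoxymethyl member, 1.97 Å.

Now put both reacting bonds of each member in view. The calculation has 1.97 Å for H1-C9 and 1.27 Å for B1-H1 at the transition state of the acetoxymethyl member, and 1.92 Å for H1-C9 and 1.27 Å for B1-H1 at the transition state of the cyclobutyl member. What about B1-H1, and the progress of each bond? The two members are about the same in the B1-H1 distance, the share of its change in bond order that H1-C9 has made and the share of its change in bond order that B1-H1 has made, all at the transition state.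

Where does the step end? You arrive at `C[B:1](C)[N:6]([CH3:9])COC(C)=O` and `C[B:1](C)[N:6]([CH3:9])C1CCC1`, with C9 now a methyl group on N6. The reaction energy in electronic energy between the reactant and the product, each at its lowest located minimum at ωB97M-V/def2-TZVP//B3LYP-D3(BJ)/def2-SVP in the gas phase for the acetoxymethyl member, -39.5 kcal/mol, is lower than that for the cyclobutyl member, -35.0 kcal/mol.

A final pair of barriers closes the case: the barrier in electronic energy above the reactant at its lowest located minimum at B3LYP-D3(BJ)/def2-SVP in the gas phase for the cyclobutyl member, 27.5 kcal/mol, is higher than that for the acetoxymethyl member, 25.4 kcal/mol.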